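How high is the barrier when one ring turns past its neighbour in this molecule? Begin with the drawing: `c1ccc(c(c1)C)-c1n[n:1][c:9](-[c:3]2[c:4]([CH3:2])ccc[cH:6]2)[n:5]1[NH2:8]`. You are looking at a five-membered ring with three nitrogen atoms, among them N1 and N5, and with C9 standing between those two. A six-membered carbon ring hangs on C9 through C3, and the bond C3-C9 is the part that turns. At the opposite end of the five-membered ring sits a further benzene ring with a methyl group of its own, which we set aside here.

A neural network potential named OrbMol v2 gave geometries and energies. What flanks the turning bond? Of the four atoms beside the axis, C6 bears a hydrogen, C4 bears a methyl group, N1 is bare and N5 bears an amino group. The step is the passage of two linked aromatic rings through a common plane. Which atoms meet on the way through? In the flat form C4 lines up with N1, and C6 with N5. A second flat form, C4 beside N5, was left out.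

What does the drawing leave open? Three things: how far the rings sit out of line at each point, how tight the two edges get in passage, and what the climb costs.

Take the turning angle first. At the transition state the twist about C3-C9 comes to 2°; it is about 45° in the first minimum and about 50° in the second minimum. The dihedral angle C4-C3-C9-N5 is -178° at the transition state. Now look at the frame around it. At the transition state C3-C9 is 1.48 Å; it is 1.47 Å in the first minimum and 1.47 Å in the second minimum. In the first minimum the angle C4-C3-C9 is 121°, at the transition state 121°, in the second minimum 120°. The potential was built to copy ωB97M-V with def2-TZVPD. How tight do the edges get? On the edge where C4 faces N1, the closest contact at the transition state is H2···N1 at 2.52 Å. Where C6 passes N5, H6···N8 closes to 2.19 Å at the transition state.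

Now return to the opening question. The measure is gas-phase electronic energy, from the first minimum, if nothing else is said. The passage costs a barrier of 2.9 kcal/mol in electronic energy. The barrier is that of a single initial conformer. Adding the motions of the atoms gives 4.1 kcal/mol as the free energy of activation at 298 K (low modes after Grimme). And does the end differ from the start? The end lies at 0.2 kcal/mol in electronic energy against the start, which counts as level. In free energy at 298 K, the end minus the start is 0.1 kcal/mol.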